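`C[C:4](=[CH2:6])[C:7](F)=[CH2:2].c1cc(C[CH:8]=[O:3])co1`

Six atoms make up the ring in which the bonds change, C2, C7, C4 and C6 from one partner and C8 and O3 from the other, and the reaction as drawn is `C[C:4](=[CH2:6])[C:7](F)=[CH2:2].c1cc(C[CH:8]=[O:3])co1>>C[C:4]1=[C:7](F)[CH2:2][C@@H:8](Cc2ccoc2)[O:3][CH2:6]1`. As drawn, from left to right, this step is a hetero-Diels-Alder reaction of a diene with a heterodienophile. Two bonds form: C2-C8 closes one side of the ring and C6-O3 closes the other. C2-C7 drops to a single bond. C4-C6 drops to a single bond. C8-O3 drops to a single bond. C7-C4 rises to a double bond. The fluorine stays on C7, the methyl group stays on C4, and the furan ring stays one methylene away from C8. The transition state is endo.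

How high is that saddle point above the two separate molecules? And when somebody quotes "the barrier", which number am I being handed? From here on, energies are given in electronic energy at ωB97M-V/def2-TZVP//B3LYP-D3(BJ)/def2-SVP in the gas phase and a barrier is counted from the separated molecules, unless something else is named. On that footing the calculation finds a 23.6 kcal/mol barrier at ωB97M-V/def2-TZVP//B3LYP-D3(BJ)/def2-SVP in the gas phase, in electronic energy, above the separated molecules.

Now the vibrations come in, and the zero point is the first thing to look at. The same saddle point carries a 25.3 kcal/mol barrier at ωB97M-V/def2-TZVP//B3LYP-D3(BJ)/def2-SVP in the gas phase, in electronic energy with zero-point energy, above the separated molecules. Enthalpy is the next kind of energy on the way, and the barrier, counted from the separated molecules, moves by 0.9 kcal/mol when enthalpy takes the place of electronic energy at B3LYP-D3(BJ)/def2-SVP in the gas phase: the two values count as about the same. Free energy comes after that, and here the saddle point carries a 38.9 kcal/mol barrier at ωB97M-V/def2-TZVP//B3LYP-D3(BJ)/def2-SVP in the gas phase, in free energy (harmonic, 1 atm), above the separated molecules. Counted as a shift, the barrier, counted from the separated molecules, rises by 15.3 kcal/mol when free energy (harmonic, 1 atm) takes the place of electronic energy at B3LYP-D3(BJ)/def2-SVP in the gas phase.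

What happens to the softest vibrations is the next question. The treatment of low modes after Grimme gives each vibration an entropy between that of a harmonic oscillator and that of a free rotor, closer to the rotor the softer the vibration, while zero-point energy and enthalpy stay harmonic. With that treatment the saddle point carries a 39.3 kcal/mol barrier at ωB97M-V/def2-TZVP//B3LYP-D3(BJ)/def2-SVP in the gas phase, in free energy (low modes after Grimme, 1 atm), above the separated molecules.

The final switch is the standard state. The harmonic figure becomes a 37.0 kcal/mol barrier at ωB97M-V/def2-TZVP//B3LYP-D3(BJ)/def2-SVP in the gas phase, in free energy (harmonic, 1 M), above the separated molecules. The figure with treated low modes becomes a 37.5 kcal/mol barrier at ωB97M-V/def2-TZVP//B3LYP-D3(BJ)/def2-SVP in the gas phase, in free energy (low modes after Grimme, 1 M), above the separated molecules.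

Where does the step lead? The product is `C[C:4]1=[C:7](F)[CH2:2][C@@H:8](Cc2ccoc2)[O:3][CH2:6]1`, a six-membered ring with one oxygen in it and its double bond between C7 and C4. This step has a reaction energy of -24.8 kcal/mol at ωB97M-V/def2-TZVP//B3LYP-D3(BJ)/def2-SVP in the gas phase, in electronic energy, between the minima at the two ends of the path. It also has a reaction energy of -22.9 kcal/mol at B3LYP-D3(BJ)/def2-SVP in the gas phase, in electronic energy, between the minima at the two ends of the path.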